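Notes to self, starting from what sits on and next to the reacting atoms in the drawing: `[CH:9]#[N+:5][O-:6].C=CC(=O)OC[CH:2]=[CH2:3]>>C=CC(=O)OC[C@@H:2]1[CH:9]=[N:5][O:6][CH2:3]1`. The step drawn here, read from left to right, is a 1,3-dipolar cycloaddition of a nitrile oxide to an alkene.

The nitrile oxide `[CH:9]#[N+:5][O-:6]` is a chain of three heavy atoms. C9 carries one hydrogen and its triple bond to N5. N5 has the formal plus charge, and O6, at the other end of the chain, has the formal minus charge.

The alkene partner `C=CC(=O)OC[CH:2]=[CH2:3]` has two carbon-carbon double bonds, and the labelled one is C2-C3. C3 is a bare methylene end with two hydrogens. C2 carries one hydrogen and a methylene group, and that methylene is bonded to the single-bonded oxygen of the ester group. On the other side of the ester carbonyl sits a vinyl group, whose double bond carries no labels and stands unchanged in the product.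

Now the changes as drawn. Two bonds form: C9-C2 joins the carbon of the nitrile oxide to the substituted alkene carbon, and O6-C3 joins the oxygen to the methylene end. C9-N5 drops from a triple to a double bond, and C2-C3 drops to a single bond. N5 and O6 are joined by a single bond on both sides of the drawing, and the formal charges on these two atoms are gone on the product side.

What is new in the product `C=CC(=O)OC[C@@H:2]1[CH:9]=[N:5][O:6][CH2:3]1` is its five-membered ring, closed by the two new bonds. C2 is now a drawn stereocentre bearing the ester side chain, and C3 now bears O6.

Both barriers count from the separated molecules, at B3LYP-D3(BJ)/def2-SVP in the gas phase, with geometries and harmonic frequencies of that level; in this class two molecules meet at the saddle point. Added here is the change in zero-point energy, the energy that a molecule's vibrations keep even at absolute zero. 10.0 kcal/mol in electronic energy, 11.7 kcal/mol with zero-point energy: a correction of +1.7 kcal/mol. In the 1,460 reactions counted for this class the median correction is +0.8 kcal/mol, four in five from +0.2 kcal/mol to +1.2 kcal/mol. What to try on a further reaction of the class: add 0.8 kcal/mol, allow a margin of 0.6 kcal/mol; at least four cases in five stayed inside that. Here: 10.0 kcal/mol plus 0.8 kcal/mol makes 10.8 kcal/mol, against 11.7 kcal/mol computed: 0.9 kcal/mol apart, outside the margin.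

How often such an estimate holds was counted on some computed cases of the class; for further cases it may hold less often.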